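The forecaster could see the two drawn structures, the list of bonds that change, and the method to be used; it could see no energy, no distance and no bond order. The reactant is `C=[C-:8][N@+:4](C)(NC)[C:9](=C)C`. In it N4 carries a formal positive charge and four substituents: a methyl group, a methylamino group, the isopropenyl carbon C9, and C8, which carries a formal negative charge and a double bond to a methylene end. The product is `C=[C:8]([C:9](=C)C)[N:4](C)NC`, with no formal charges drawn. Set side by side, the two structures show that C8-C9 forms and N4-C9 breaks, and C8, N4 and C9 make up a ring of three atoms at the saddle point.

The forecaster reasoned that the migrating carbon, being part of a double bond, could take up the carbanion in the manner of an addition. It thought that the negative charge developing in the triangle would spread onto the methylene of the isopropenyl group. The forecaster judged the carbanion to be localised and reactive, and it expected the lone pair of the neighbouring methylamino group to help push the nitrogen off. From these points the forecaster expected a barrier of middling height. The forecaster argued that quenching the formal charges would release much energy, so that the transition state should not be late. It pictured the new bond as partly made and the old bond as stretched but not broken, and it concluded that the transition state would be central.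

Now the geometry from the calculation. The saddle point shows lengths of 1.80 Å for C8-C9 and 1.64 Å for N4-C9 at the transition state. To put a figure on how much bonding stands behind these distances, a convention is needed: by bond order is meant the Wiberg bond order in the IAO basis, by charge the IAO charge, at B3LYP-D3(BJ)/def2-SVP on the data set's geometries. The calculation gives a bond order of 0.55 for C8-C9 at the transition state and a bond order of 0.67 for N4-C9. On how far each has come: C8-C9 has made 54% of its change in bond order, and N4-C9 has made 29% of its change in bond order. At the transition state, N4-C9 is less advanced than C8-C9. For the pair as a whole, on average the two forming and breaking bonds stand at 41% of their change in bond order at the transition state. The charges in the triangle come out as C8 with a charge of -0.15 e, C9 with a charge of 0.15 e and N4 with a charge of 0.08 e.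

The next question is how high the saddle point stands. For what comes next, unless something else is named, an energy here is an electronic energy at B3LYP-D3/TZVP in the gas phase, and a barrier is counted from the reactant as the data set optimised it on its own. Bond orders and charges are ours, at B3LYP-D3(BJ)/def2-SVP on the geometries of the RGD1 data set; the energies are that set's own, at B3LYP-D3/TZVP; the set assigned the saddle point to this reaction with a trained classifier, and it reports no path followed from it at a DFT level. The calculation gives a 28.8 kcal/mol barrier in electronic energy at B3LYP-D3/TZVP in the gas phase (above the reactant as the data set optimised it on its own). For the step as a whole it gives a reaction energy in electronic energy at B3LYP-D3/TZVP in the gas phase (between the molecules of the two sides, each as the data set optimised it on its own) that comes to -68.0 kcal/mol. The way back has a 96.7 kcal/mol reverse barrier in electronic energy at B3LYP-D3/TZVP in the gas phase (above the product as the data set optimised it on its own).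

That leaves the verdicts, item by item. On the forming bond: the blind forecast of 2.05 Å for C8-C9 at the transition state was 0.25 Å too long. On the breaking bond: the forecast of 1.85 Å for N4-C9 was 0.21 Å too long. On the look of the saddle point: the blind forecast that the transition state would be central holds: the transition state is central. On the height of the climb: the blind forecast of 22.0 kcal/mol for the barrier in electronic energy at B3LYP-D3/TZVP in the gas phase (above the reactant as the data set optimised it on its own) was 6.8 kcal/mol too low.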